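The forecaster reasoned that a hydrogen sliding to the neighbouring atom would have to be forced over a sharp angle. What do the structures themselves show? The reactant `O=C1[C@@H]2C=[CH:7][C@H:2]1[NH:6]2` is a bicycle with a carbonyl bridge, a nitrogen bridge and a two-carbon alkene bridge. The product `[O-]C1=[C+:2][NH:6][C@H]1C=[CH2:7]` is a four-membered ring with a pendant vinyl group, drawn with a positive formal charge on C2 and a negative one on the oxygen. To get from one drawing to the other, C2-C7 breaks, C2-H2 breaks and C7-H2 forms. The three reacting atoms C2, H2 and C7 make a ring of three atoms at the transition state.

The forecaster argued that the hydrogen would cross only while the bond between the two carbons was already largely broken. It reasoned that C2 would be left with support from the adjacent nitrogen alone, and that the small charged ring would be a costly arrangement. The forecaster concluded that the product should lie high above the reactant and that the transition state should therefore be late. It expected a long separation of C2 and C7 there, and it expected the new bond from C7 to H2 to be close to made. For the barrier, the forecaster pictured the price of cleaving a carbon-carbon bond with only partial compensation.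

What has to be known to test this? The geometry of the saddle point is one thing. At the outset the calculation gives C2-C7 measuring 1.52 Å at the reactant end of the path and C2-H2 measuring 1.10 Å. At the saddle point it gives 1.58 Å for C7-H2 and 1.21 Å for C2-H2 and 2.29 Å for C2-C7 at the transition state. Is this truly a hydrogen in motion? The calculation finds a single imaginary frequency of 1198i cm-1, and of the stretching of the three forming and breaking bonds in the imaginary mode, C7-H2 makes up 83%.

Lengths alone do not say how far each bond has changed, and a definition is needed: by bond order is meant the Wiberg bond order in the IAO basis, by charge the IAO charge, at B3LYP-D3(BJ)/def2-SVP. On that measure, C2-C7 has made 54% of its change in bond order at the transition state, while C7-H2 has made 27% of its change in bond order and C2-H2 has made 28% of its change in bond order. For the set as a whole, the three forming and breaking bonds have made 36% of their change in bond order on average. What of the nitrogen next to C2? The calculation shows N6-C2 with a bond order of 1.29. Does C2 turn positive on the way? The calculation gives a charge of -0.07 e on C2 at the reactant end of the path and then a charge of -0.17 e on C2 at the transition state.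

Now the heights, with a convention stated beforehand: energies are given in electronic energy at ωB97M-V/def2-TZVP//B3LYP-D3(BJ)/def2-SVP in the gas phase, unless something else is named, and a barrier is counted from the minimum at the reactant end of the path. How costly is the product? The calculation gives a reaction energy of 30.7 kcal/mol in electronic energy between the minima at the two ends of the path at ωB97M-V/def2-TZVP//B3LYP-D3(BJ)/def2-SVP in the gas phase. How high is the climb, and how does it depend on the method? According to the calculation, on this one geometry the barrier in electronic energy above the minimum at the reactant end of the path in the gas phase comes to 68.5 kcal/mol at B3LYP-D3(BJ)/def2-SVP, 74.8 kcal/mol at M06-2X/def2-TZVP and 74.6 kcal/mol at ωB97M-V/def2-TZVP.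

The guesses can then be taken one by one. On the height: the blind forecast of 58.0 kcal/mol for the barrier in electronic energy above the minimum at the reactant end of the path at ωB97M-V/def2-TZVP//B3LYP-D3(BJ)/def2-SVP in the gas phase came out 16.6 kcal/mol too low. On the place of the saddle point along the path: the blind forecast that the transition state would be late does not hold: this is an early transition state. On the new bond to hydrogen: the blind forecast of 1.35 Å for C7-H2 at the transition state came out 0.23 Å too short. On the cleaving carbon-carbon bond: the forecast of 2.15 Å for C2-C7 came out 0.14 Å too short, which counts as a hit.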